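How high is the barrier for `CC(C)CO[C:7](=[O:8])[N:5](C)[SiH3:3]>>CC(C)CO/[C:7]([O:8][SiH3:3])=[N:5]\C`, and how much does that number depend on the level of theory?

Start with the bonds, since everything else hangs on them. One bond forms, Si3-O8, and one breaks, Si3-N5. Now look at the atoms around them. In the reactant, N5 carries three groups: the silyl group, a methyl group and C7. C7 in turn holds O8 as a carbonyl oxygen and also carries the oxygen of the branched alkyl chain. That chain and the methyl group stay where they are in the product. Silicon therefore travels between two atoms that are both bonded to C7. The drawing changes along that same unit: N5-C7 rises to a double bond, and C7-O8 drops to a single bond. As drawn, from left to right, this step is a 1,3-shift of a silyl group from nitrogen to oxygen.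

So you have two structures and one saddle point between them. How high does that saddle point lie above the reactant minimum? And how far apart are the answers from different levels?

The saddle point and the minima on both sides were optimised at B3LYP-D3(BJ)/def2-SVP, and each other level here is a single point on those structures. What follows is electronic energy at B3LYP-D3(BJ)/def2-SVP in the gas phase, with each barrier counted from the minimum at the reactant end of the path, wherever nothing else is named. For the silyl transfer, the optimised structures yield a 19.4 kcal/mol barrier in electronic energy above the minimum at the reactant end of the path at B3LYP-D3(BJ)/def2-SVP in the gas phase. Take the same three structures to the next level, and the calculation arrives at a 17.4 kcal/mol barrier in electronic energy above the minimum at the reactant end of the path at B3LYP/6-31G(d)//B3LYP-D3(BJ)/def2-SVP in the gas phase. The remaining single point brings a 17.7 kcal/mol barrier in electronic energy above the minimum at the reactant end of the path at PBE0-D3(BJ)/def2-SVP//B3LYP-D3(BJ)/def2-SVP in the gas phase.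

Now turn to the two ends of the path, with silicon on N5 at one end and on O8 at the other. How do those two minima stand against each other? The optimised structures come to a reaction energy that comes to 13.1 kcal/mol in electronic energy between the minima at the two ends of the path at B3LYP-D3(BJ)/def2-SVP in the gas phase. The next single point brings a reaction energy that comes to 11.4 kcal/mol in electronic energy between the minima at the two ends of the path at B3LYP/6-31G(d)//B3LYP-D3(BJ)/def2-SVP in the gas phase. The remaining one yields a reaction energy that comes to 14.2 kcal/mol in electronic energy between the minima at the two ends of the path at PBE0-D3(BJ)/def2-SVP//B3LYP-D3(BJ)/def2-SVP in the gas phase.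

That leaves your second question, taken level by level in the same order, with each barrier set beside the one from the level of the optimisation. Set against B3LYP-D3(BJ)/def2-SVP, B3LYP/6-31G(d)//B3LYP-D3(BJ)/def2-SVP lowers the barrier, counted from the minimum at the reactant end of the path, by 2.0 kcal/mol; both barriers are in electronic energy in the gas phase. For the remaining single point, set against B3LYP-D3(BJ)/def2-SVP, PBE0-D3(BJ)/def2-SVP//B3LYP-D3(BJ)/def2-SVP lowers the barrier, counted from the minimum at the reactant end of the path, by 1.7 kcal/mol; both barriers are in electronic energy in the gas phase.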